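`COC(=O)c1ccc([C:7]#[N+:6][CH-:2][C:5](C)=[CH2:9])cc1>>COC(=O)c1ccc([C:7]2=[N:6][CH:2]=[C:5](C)[CH2:9]2)cc1`

`COc1ccccc1[C:7]#[N+:6][CH-:2][C:5](C)=[CH2:9]>>COc1ccccc1[C:7]1=[N:6][CH:2]=[C:5](C)[CH2:9]1`

The pair shown is made of two reactions of a single class: each time, from left to right as drawn, a 1,5-electrocyclisation of a C-vinyl nitrile ylide.

The 4-(methoxycarbonyl)phenyl member and the 2-methoxyphenyl member share one reacting chain of five atoms: C7, N6, C2, C5 and C9, in that sequence. On the left-hand side of each reaction this chain is open. C7 is triple-bonded to N6, which carries a formal positive charge; N6 is bonded to C2, which bears one hydrogen and a formal negative charge; C2 is bonded to C5, which bears a methyl group and is double-bonded to the terminal methylene carbon C9. On the right-hand side these five atoms make up an uncharged five-membered ring.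

The new bond is C7-C9, which closes the ring. C7-N6, triple on the left-hand side, is double on the right-hand side; C2-C5 rises to a double bond; C5-C9 drops to a single bond. No pair of atoms bonded on the left-hand side is unbonded on the right-hand side.

The one group that is changed is the aryl group, which stands on C7 on both sides, directly on an atom whose bonds change. In the 4-(methoxycarbonyl)phenyl member it is a phenyl ring with an ester group on the ring carbon opposite the one bonded to C7; in the 2-methoxyphenyl member it is a phenyl ring with a methoxy group on the ring carbon next to the one bonded to C7.

The structures of reactants and products were optimised once, at B3LYP-D3(BJ)/def2-SVP, and both levels use them; one definition serves both members: right-hand side less left-hand side, taken between the reactant and the product, each at its lowest located minimum; a difference of 1.0 kcal/mol or less is too close to call; above that, the lower reaction energy is the more negative or less positive one; the reaction energies compared are electronic ones, for the gas phase.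

At B3LYP/def2-SVP the reaction energy of the 4-(methoxycarbonyl)phenyl member is -42.3 kcal/mol and that of the 2-methoxyphenyl member -40.9 kcal/mol: a difference of 1.4 kcal/mol, and the 4-(methoxycarbonyl)phenyl member lies lower.

The 4-(methoxycarbonyl)phenyl member has a reaction energy of -43.3 kcal/mol at B3LYP-D3(BJ)/def2-SVP, the 2-methoxyphenyl member one of -41.4 kcal/mol; the 4-(methoxycarbonyl)phenyl member's reaction energy is the lower of the two, by 1.9 kcal/mol.

The difference, the 2-methoxyphenyl member's reaction energy less the 4-(methoxycarbonyl)phenyl member's, is itself a reaction energy: that of a formal exchange, the 2-methoxyphenyl member's reaction run forwards and the 4-(methoxycarbonyl)phenyl member's run backwards.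

On going from B3LYP/def2-SVP to B3LYP-D3(BJ)/def2-SVP the reaction energy of the 4-(methoxycarbonyl)phenyl member shifts by -1.0 kcal/mol, the one of the 2-methoxyphenyl member by -0.5 kcal/mol; the difference reads +1.4 kcal/mol at B3LYP/def2-SVP and +1.9 kcal/mol at B3LYP-D3(BJ)/def2-SVP and so changes by 0.5 kcal/mol.

For this class the count runs over 121 pairs, which draw on 108 reactions: signs aside, the median is 0.9 kcal/mol for a reaction energy's shift and 0.5 kcal/mol for a difference's change, and 0.9 kcal/mol bounds the change in eight pairs out of ten; ranking is possible at B3LYP/def2-SVP for 87 pairs: at B3LYP-D3(BJ)/def2-SVP the ranking comes out the same in 78, opposite in none, too close to call in 9; this pair is one of the pairs counted for the class.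

If a further pair from the class is to be judged, the difference at B3LYP/def2-SVP serves as the estimate at B3LYP-D3(BJ)/def2-SVP, to within 0.9 kcal/mol eight times out of ten; the lower member stays the lower in 78 of 87 pairs that can be ranked; one reaction energy alone shifts by 0.9 kcal/mol in the median, more than the 0.5 kcal/mol of a difference but short of double; the accuracy of either level is not what these counts test.

In this pair the difference changes by 0.5 kcal/mol, within the rule's 0.9 kcal/mol; the ranking is the same both times: the 4-(methoxycarbonyl)phenyl member lies lower at B3LYP/def2-SVP and at B3LYP-D3(BJ)/def2-SVP.

How often such an estimate holds was counted on some computed cases of the class; for further cases it may hold less often.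

The reaction energies are better taken from ωB97M-V/def2-TZVP, which on the same geometries gives -51.0 kcal/mol for the 4-(methoxycarbonyl)phenyl member and -49.0 kcal/mol for the 2-methoxyphenyl member.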